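`CC[C:6](=[O:7])/[C:4](F)=[C:5](/C)[O:2][C:8](C)=O`

Look at what sits around the reacting atoms: a fluorine on C4, a methyl group on C5, an ethyl group on C6, and an acetyl group on O2, with C8 as its carbonyl carbon. Here is the reaction as drawn: `CC[C:6](=[O:7])/[C:4](F)=[C:5](/C)[O:2][C:8](C)=O>>CC/[C:6]([O:7][C:8](C)=O)=[C:4](\F)[C:5](C)=[O:2]`. As drawn, from left to right, this step is a 1,5-shift of an acyl group between the two oxygens of an enol ester of a 1,3-dicarbonyl compound.

What is the reactant, then? You have a chain of three carbons, C6, C4 and C5. C6 is a ketone carbon: it carries the ethyl group and a double bond to O7. C4, in the middle, carries the fluorine and is joined by a double bond to C5. C5 carries the methyl group and O2, and O2 links the chain to the acetyl group through C8. Now count along the path from O2 to O7: O2, C5, C4, C6, O7, five atoms in a row. Notice that the two ends of this chain differ, ethyl at C6 and methyl at C5, so the reactant and the product are two different molecules, and you are looking at a pair of isomers.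

Which bonds change? O7-C8 forms and O2-C8 breaks, so the acetyl group ends up on the other oxygen. The chain answers to that: C6-C4 rises to a double bond, C5-O2 rises to a double bond, O7-C6 drops to a single bond, and C4-C5 drops to a single bond. What do you have on the right? A methyl ketone at C5 and an enol ester at C6, with the fluorine still on C4.

Both barriers are electronic energies in the gas phase, counted from the reactant at its lowest located minimum, on geometries from B3LYP-D3(BJ)/def2-SVP. From B3LYP/def2-SVP to B3LYP-D3(BJ)/def2-SVP this step's barrier goes from 16.2 kcal/mol to 15.8 kcal/mol: by -0.4 kcal/mol. Its class, 208 steps computed alike, has a median of -0.1 kcal/mol for that change, with eight of ten from -1.8 kcal/mol to +0.3 kcal/mol: this step lies inside that span. Between B3LYP/def2-SVP and B3LYP-D3(BJ)/def2-SVP the class's median move is small, -0.1 kcal/mol: on a next step of this class computed alike it is the allowance that counts: 1.7 kcal/mol around the barrier at B3LYP/def2-SVP with the median added, as in eight of ten or more of these steps. For this step too the sum came within the allowance: 16.1 kcal/mol, 0.3 kcal/mol from its barrier at B3LYP-D3(BJ)/def2-SVP; taken as it is, the barrier at B3LYP/def2-SVP misses that at B3LYP-D3(BJ)/def2-SVP by 0.4 kcal/mol; this step is one of the 208 steps counted.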